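How far along its path does the saddle point of the step `COC(=O)[C:4]1=[C:2](C(=O)C(F)(F)F)[N:5](C)[C:9](=[O:8])[C:3]1=[O:7]>>COC(=O)[C:4](/[C:2](C(=O)C(F)(F)F)=[N:5]/C)=[C:3]=[O:7].[C-:9]#[O+:8]` lie, how does that go with the reaction energy, and does this step go with its class?

N5-C9 and C9-C3 are the two bonds that have to break, and no pair of atoms that is unbonded in the reactant has to be joined. Between atoms that stay joined, the drawings show three further changes of bond in the ring skeleton: N5-C2 rises to a double bond, C3-C4 rises to a double bond, and C4-C2 drops to a single bond. C9-O8 rises to a triple bond.

The step drawn here, read from left to right, is a loss of carbon monoxide from a pyrrole-2,3-dione to an imidoylketene.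

The reactant `COC(=O)[C:4]1=[C:2](C(=O)C(F)(F)F)[N:5](C)[C:9](=[O:8])[C:3]1=[O:7]` is built on a five-membered ring, whose atoms run C4, C2, N5, C9, C3 and back to C4. C4 and C2 are the two carbons of the double bond in that ring. C4 bears a methyl ester group and has the carbonyl carbon C3 as its neighbour in the ring. C2 bears a trifluoroacetyl group and has N5 as its neighbour in the ring. N5 bears a methyl group. C3 carries the carbonyl oxygen O7 and C9 carries the carbonyl oxygen O8, and these two carbonyl carbons are bonded to each other, with C9 standing between C3 and N5. None of the five ring atoms bears a hydrogen.

Both bonds that break end at C9. C9 leaves the ring with O8 as `[C-:9]#[O+:8]`, carbon monoxide. What remains is `COC(=O)[C:4](/[C:2](C(=O)C(F)(F)F)=[N:5]/C)=[C:3]=[O:7]`, an open chain with no ring in it. In this product N5 still bears its methyl group and is doubly bonded to C2. C2 still bears the trifluoroacetyl group and is singly bonded to C4. C4 still bears the methyl ester group and is doubly bonded to C3, and C3 carries O7, which gives the chain of atoms C4, C3, O7 of the ketene. C3-O7 is drawn as a double bond on both sides of the reaction. Every substituent stands on the same atom in the product as in the reactant.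

A bond's progress is the share made of its change in Wiberg bond order from end to end of the path; the energies, electronic, in the gas phase, at B3LYP-D3(BJ)/def2-SVP, count from the minimum at the reactant end of the path.

The step has a barrier of 39.9 kcal/mol and a reaction energy of +31.7 kcal/mol.

The saddle point has N5-C9 at 2.14 Å (bond order 0.27) and C9-C3 at 2.31 Å (bond order 0.22).

There the two breaking bonds have come 75% of their way on the mean; in its class, 49 steps computed alike, the median is 75% and eight of ten lie between 71% and 78%: this step lies inside that span.

Of these steps the half with a reaction energy of +39.7 kcal/mol or under has its saddle points at a median of 73%, the other half at 75%: in this class the bonds have come less far at the saddle points of the less uphill steps; this step is of the less uphill half.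

Beside two other classes computed alike, from the most downhill on, each with its median reaction energy and the median of how far the bonds have come at its saddle points: 67 steps of the kind an allylboration of an aldehyde: -36.4 kcal/mol, 38%; 251 steps of the kind a [2+2] cycloaddition of two ketenes to a 4-alkylidene beta-lactone (the diketene type): -30.8 kcal/mol, 33%; this step's own class, 49 steps: +39.7 kcal/mol, 75%.

On a next step of this step's class allow for 4 points to either side of the class's median: eight of ten or more of its steps lie within that; less far the less uphill that next step is. With the geometries unchanged, a better level, ωB97M-V/def2-TZVP, gives this step a reaction energy of +22.6 kcal/mol. At ωB97M-V/def2-TZVP the median reaction energy for this step's class would be about +31 kcal/mol in place of +39.7 kcal/mol.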